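`CC[N:7]=[N+:5]=[N-:2].C[C:9]1=[CH:1]C1>>CC[N:7]1[N:5]=[N:2][C@:9]2(C)C[C@H:1]12`

`C[Si](C)(C)[N:7]=[N+:5]=[N-:2].C[C:9]1=[CH:1]C1>>C[Si](C)(C)[N:7]1[N:5]=[N:2][C@@:9]2(C)C[C@@H:1]12`

Each of the two reactions drawn here, read from left to right, is a 1,3-dipolar cycloaddition of an azide to an alkene.

The single change between the two structures is the group on N7: an ethyl group, bound through its methylene carbon, in the ethyl member, and a trimethylsilyl group, bound through silicon, in the trimethylsilyl member. Everything else in the drawings is common to both, except that the products' ring systems are drawn as mirror images; the hand is arbitrary, as each reaction gives both enantiomers. Each azide is a chain of three nitrogens, N7, N5 and N2, in which N5 carries a formal positive charge and the terminal N2 a formal negative charge. The partner in both members is the same methylcyclopropene, a three-membered carbon ring with a double bond between C9, which bears the methyl group, and C1, which bears a hydrogen; the third ring atom is a methylene carbon. Two new bonds form, N7-C1 and N2-C9, so each end of the azide chain joins one alkene carbon. No bond breaks outright: N7-N5 drops to a single bond and C1-C9 drops to a single bond. The varied group sits directly on a reacting atom, N7 being the nitrogen that takes on the new bond to C1. Each product is a five-membered triazoline ring of N7, N5, N2, C9 and C1, with a double bond between N5 and N2, fused along C1-C9 to the three-membered ring; its N7 carries the ethyl or trimethylsilyl group, and C9 the methyl group.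

The numbers compared are electronic energies at B3LYP-D3(BJ)/def2-SVP; either member's barrier starts from the separated molecules; each structure is the one optimised in the gas phase, and the solvent model is laid on it by a single point; which barrier is the lower is said only for gaps over 1.0 kcal/mol.

The ethyl member's barrier stands at 10.5 kcal/mol and the trimethylsilyl member's at 12.4 kcal/mol in the gas phase; the ethyl member's is the lower by 1.9 kcal/mol.

The ethyl member comes to a barrier of 11.2 kcal/mol in a conductor-like polarizable continuum model of toluene, the trimethylsilyl member to one of 13.2 kcal/mol; between the two lies a gap of 2.0 kcal/mol, the ethyl member being the lower.

From the gas phase to the conductor-like model of toluene the ethyl member's barrier moves by +0.7 kcal/mol and the trimethylsilyl member's by +0.8 kcal/mol: the gap (the trimethylsilyl member's barrier less the ethyl member's) goes from +1.9 kcal/mol to +2.0 kcal/mol and so moves by 0.1 kcal/mol.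

Across 490 counted pairs of 505 reactions in this class, the same change of medium moves a barrier by 0.8 kcal/mol in the median and a pair's gap by 0.3 kcal/mol, sizes without sign; eight of ten gaps move by 0.6 kcal/mol or less; the order that is called in the gas phase, in 278 pairs, stands in the conductor-like model of toluene in 253, is turned round in none and is too close to call in 25; this pair is one of those counted.

For a further pair of this class, what the gap is in the gas phase serves as the estimate in the conductor-like model of toluene, and 0.6 kcal/mol is what eight of ten keep within; a barrier by itself moves by 0.8 kcal/mol in the median, at least twice as far as a gap (0.3 kcal/mol); the 0.6 kcal/mol comes from the spread of the gaps' moves and holds nothing of the error of the continuum model.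

For this pair the gap's move is 0.1 kcal/mol: within the 0.6 kcal/mol of eight in ten; the order of the two holds, with the ethyl member the lower in the gas phase as in the conductor-like model of toluene.

How often such an estimate holds was counted on some computed cases of the class; for further cases it may hold less often.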